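`FC(F)(F)O[C@@H:2]([CH:1]=[CH2:3])[O:7][C:4]#[N:5]`

Notes to self on this one. Start with C2: it carries one hydrogen, the trifluoromethoxy oxygen, the cyanate oxygen O7 and the vinyl carbon C1, four different groups, so it is a stereocentre as drawn. Next to it sits the vinyl group: C1 bears one hydrogen and is double-bonded to C3, a methylene end. O7 links C2 to C4, and C4 carries a triple bond to N5, the terminal atom of the cyano group. The reaction as drawn: `FC(F)(F)O[C@@H:2]([CH:1]=[CH2:3])[O:7][C:4]#[N:5]>>FC(F)(F)O/[CH:2]=[CH:1]/[CH2:3][N:5]=[C:4]=[O:7]`. The step drawn here, read from left to right, is a [3,3]-sigmatropic rearrangement of an allylic cyanate or thiocyanate to an isocyanate or isothiocyanate.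

The reactant is the allylic cyanate, with both of its oxygens on C2. The trifluoromethoxy group has no label on its oxygen or its carbon, and it stays on C2 unchanged. One bond breaks and one forms: O7-C2 breaks and N5-C3 forms. The other four bonds on the list change order only. C1-C3 drops to a single bond and C2-C1 rises to a double bond. C4-O7 rises to a double bond and N5-C4 drops to a double bond. At the saddle point the reacting atoms form a ring of six atoms, running C3, C1, C2, O7, C4, N5 and back to C3. New in the product `[O:7]=[C:4]=[N:5][CH2:3]/[CH:1]=[CH:2]/OC(F)(F)F`: C3 is a methylene bearing the nitrogen of an isocyanate group, and O7 is the terminal oxygen on C4. C1 and C2 each keep one hydrogen, C2 keeps the trifluoromethoxy oxygen, and that oxygen and C3 are drawn trans across the new alkene. The stereocentre at C2 is gone.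

Counted from the reactant at its lowest located minimum: electronic energies, gas phase, geometries from B3LYP-D3(BJ)/def2-SVP throughout. Between M06-2X/def2-TZVP and ωB97M-V/def2-TZVP this step's barrier moves by -1.9 kcal/mol: from 19.3 kcal/mol to 17.4 kcal/mol. In its class, 165 steps computed alike, the same change comes to -2.2 kcal/mol in the median and to between -2.8 kcal/mol and -1.1 kcal/mol in eight of ten: this step lies inside that span. The barrier at M06-2X/def2-TZVP with the class's median added came within 1.1 kcal/mol of the barrier at ωB97M-V/def2-TZVP in eight of ten or more of these steps: allow for as much on a next step of the class. This step's own sum, 17.1 kcal/mol, misses its barrier at ωB97M-V/def2-TZVP by 0.3 kcal/mol: within the allowance.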